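`[CH:2]#[N+:1][CH2-:5].C=CC(=O)[CH:3]=[CH2:8]`

Of the four carbons that react, three carry hydrogen alone: C2 has one hydrogen, C5 has two and C8 has two. The fourth, C3, has one hydrogen and the carbonyl carbon of a ketone group, and beyond that carbonyl carbon stands a vinyl group that takes no part in the bond changes. One molecule, `[CH:2]#[N+:1][CH2-:5]`, is a chain of three heavy atoms with no further substituent. The nitrogen N1 stands in the middle with a formal positive charge, C2 is tied to it by a triple bond, and C5, a methylene end, is tied to it by a single bond and bears a formal negative charge. The other molecule, `C=CC(=O)[CH:3]=[CH2:8]`, is a ketone whose carbonyl carbon bears two vinyl groups. The labels mark one of these vinyl groups: C3 is its inner carbon, bonded to the carbonyl carbon, and C8 is its terminal methylene carbon. When the two molecules meet, C2-C3 forms between the triple-bonded end of the chain and the inner vinyl carbon, C5-C8 forms between the methylene end and the terminal vinyl carbon, and C3-C8 drops to a single bond in the same step. The product, `C=CC(=O)[C@H:3]1[CH:2]=[N:1][CH2:5][CH2:8]1`, contains a five-membered ring, which runs through C3, C2, N1, C5 and C8 and back to C3. Nitrogen is the one heteroatom of this ring. C2 and N1 are joined by a double bond, so the ring is a cyclic imine, with one hydrogen on C2 and none on N1. The formal charges of the chain are gone from the drawn product. C5 and C8 are neighbouring methylene groups of the ring. C3 is a ring carbon with one hydrogen, drawn with a defined configuration, and it holds the ketone group next to the imine carbon C2. The vinyl group beyond the carbonyl carbon keeps its carbon-carbon double bond in the product.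

For this reaction's class there is a card, counted over 36 reactions that we computed ourselves; as drawn, each is a 1,3-dipolar cycloaddition of a nitrile ylide to an alkene, and each has a path that joins its two ends; all of them are computed here along the path that bonds the substituted carbon of the alkene to the nitrile carbon of the dipole, and pair a nitrile ylide with a 1,1-disubstituted alkene or a monosubstituted alkene. At ωB97M-V/def2-TZVP//B3LYP-D3(BJ)/def2-SVP in the gas phase, all energies are electronic; a barrier counts from the separated molecules. The card's barriers have a median of 4.7 kcal/mol; eight of ten lie between 0.2 kcal/mol and 10.2 kcal/mol. The card's test on itself: each member is left out in turn and given the median of the others; the mean absolute error is 3.7 kcal/mol, and 22% of the estimates lie within two kcal/mol. For this reaction the estimate, the median of the other members, is 4.9 kcal/mol. Its calculated barrier is -0.2 kcal/mol. Against the card's middle eight tenths this barrier lies under the span's lower end. The estimate is 5.1 kcal/mol too high; this miss is larger than the card's mean error, 3.7 kcal/mol. At the saddle point, C2-C3: between 2.39 Å and 2.56 Å in eight of ten of the card's reactions, 2.48 Å by the card's estimate, 2.55 Å in the calculation; C5-C8: between 2.36 Å and 2.51 Å in eight of ten of the card's reactions, 2.44 Å by the card's estimate, 2.36 Å in the calculation. Judged by how far the bond changes have come, the transition state is early.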